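Reading the drawing: in `CC1=[N:1][CH:7](C)[CH2:4]CO1>>CC(OC[CH3:4])=[N+:1]=[C-:7]C`, C7 carries a methyl group and H7, and it is bonded to N1 and C4. The steps of one class all share one pattern of changing bonds between the same elements; in this step a carbon-hydrogen bond forms, a carbon-carbon bond breaks, a carbon-hydrogen bond breaks and a carbon-nitrogen single bond becomes a double bond; the members are steps that start from one molecule, taken from two public data sets and computed anew. The sorting looks at the changing bonds and at which of them share an atom, at nothing beyond in the molecule; the members hold up to 10 non-hydrogen atoms.

Now the step, for my own notes. The reactant is a neutral six-membered ring of four carbons, one nitrogen and one oxygen. Going round from N1: C7, C4, an unlabelled methylene, the ring oxygen, then an unlabelled carbon that bears a methyl group and a double bond to N1. C4 is a methylene carbon with two hydrogens, and H7 is the one hydrogen on C7. N1 bears no hydrogen. One molecule goes in and one comes out. C7-C4 breaks and the ring opens. In the same step H7 passes from C7 to C4: C7-H7 breaks and C4-H7 forms. C7-N1 rises to a double bond. At the saddle point, three of the four named atoms form a ring and the fourth lies outside it. The product is an open chain. C4 is now the methyl end of an ethoxy group on the oxygen. C7 bears a formal negative charge and has lost its hydrogen. N1 bears a formal positive charge and two double bonds, one to C7 and one to the carbon holding the ethoxy group.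

The two barriers are taken from the minimum at the reactant end of the path; one level serves throughout, B3LYP-D3(BJ)/def2-SVP, for geometries and harmonic frequencies too; free energies are for an ideal gas at 1 atm, 298.15 K; in this class one molecule passes through the saddle point. To reach a free energy of activation the electronic barrier is corrected for zero-point energy, for thermal enthalpy and, through minus the temperature times its change, for entropy. In electronic energy the barrier is 76.1 kcal/mol, in free energy 69.9 kcal/mol: this step's correction comes to -6.2 kcal/mol. A lone molecule gives up neither its translation nor much of its rotation on the way up, so the entropy term stays small: -1.0 kcal/mol. Four in five of 89 counted steps of the class show a correction from -6.4 kcal/mol to -4.3 kcal/mol, median -5.5 kcal/mol; this step's correction lies inside that range. With only the electronic barrier of a further step in hand: take off 5.5 kcal/mol, keep 1.2 kcal/mol as margin; at least four of five counted steps lay inside. What the median correction gives here, 70.6 kcal/mol, misses the computed 69.9 kcal/mol by 0.7 kcal/mol: inside the margin. With the geometries unchanged, a better level, ωB97M-V/def2-TZVP, gives this step an electronic barrier of 84.8 kcal/mol.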